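`C/[N:5]=[C:7](\N)[C@@H:6](N)[C:1]#N`

Four atoms make up the ring in which the bonds change at the saddle point: C1, C6, N5 and C7. In the reactant `C/[N:5]=[C:7](\N)[C@@H:6](N)[C:1]#N` the carbon C6 carries an amino group, a hydrogen and the cyano group whose carbon is C1. C6 is bonded to C7, the carbon that bears a second amino group and is doubly bonded to the methyl-bearing nitrogen N5. In the product `C[N:5]1[C@@:7](N)([C:1]#N)[C@@H:6]1N` the cyano group stands on C7. Read off the drawn structures, C6-C1 breaks and C7-C1 forms, so the cyano group moves from one carbon to its neighbour. C6-N5 forms, which closes a three-membered ring of N5, C6 and C7 in the product, and C7-N5 drops to a single bond. All of this happens in one step, through one saddle point.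

The saddle point and the minima on both sides of it were optimised at B3LYP-D3(BJ)/def2-SVP; each of the other levels is a single point on those geometries. How high is the barrier of this step? How does the number move when the functional and the basis set are changed? What does the product cost against the reactant?

As a convention, energies are given in electronic energy at B3LYP-D3(BJ)/def2-SVP in the gas phase, unless something else is named, and a barrier is counted from the minimum at the reactant end of the path. For the climb to the saddle point, with the saddle point and the minima on both sides kept as optimised at B3LYP-D3(BJ)/def2-SVP, the barrier in electronic energy above the minimum at the reactant end of the path in the gas phase comes to 65.6 kcal/mol at B3LYP/def2-SVP, 67.9 kcal/mol at M06-2X/def2-TZVP, 66.8 kcal/mol at ωB97M-V/def2-TZVP and 65.3 kcal/mol at B3LYP-D3(BJ)/def2-SVP.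

The reaction energies come next, in the same order of levels. With the dispersion term left out, the calculation gives a reaction energy of 22.3 kcal/mol in electronic energy between the minima at the two ends of the path at B3LYP/def2-SVP//B3LYP-D3(BJ)/def2-SVP in the gas phase. The second functional yields a reaction energy of 20.1 kcal/mol in electronic energy between the minima at the two ends of the path at M06-2X/def2-TZVP//B3LYP-D3(BJ)/def2-SVP in the gas phase. The third yields a reaction energy of 21.8 kcal/mol in electronic energy between the minima at the two ends of the path at ωB97M-V/def2-TZVP//B3LYP-D3(BJ)/def2-SVP in the gas phase. The calculation then gives a reaction energy of 22.1 kcal/mol in electronic energy between the minima at the two ends of the path at B3LYP-D3(BJ)/def2-SVP in the gas phase.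

The shifts of the barrier come next. According to the calculation, going from B3LYP-D3(BJ)/def2-SVP to B3LYP/def2-SVP//B3LYP-D3(BJ)/def2-SVP, in electronic energy in the gas phase, moves the barrier, counted from the minimum at the reactant end of the path, by 0.3 kcal/mol, which counts as about the same. For the second functional, going from B3LYP-D3(BJ)/def2-SVP to M06-2X/def2-TZVP//B3LYP-D3(BJ)/def2-SVP, in electronic energy in the gas phase, raises the barrier, counted from the minimum at the reactant end of the path, by 2.6 kcal/mol. For the third, going from B3LYP-D3(BJ)/def2-SVP to ωB97M-V/def2-TZVP//B3LYP-D3(BJ)/def2-SVP, in electronic energy in the gas phase, raises the barrier, counted from the minimum at the reactant end of the path, by 1.5 kcal/mol.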